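What did the forecaster have in front of it? Only the drawn structures, the list of bonds that change, the method and the question. No energy, no distance, no charge. I take the same starting point and read the drawing.

Partner A is `[N-:9]=[N+:6]=[N:4]c1cccc(F)c1`, which bears N4, N6 and N9, and partner B is `C[C:1]#[C:7]Br`, which bears C1 and C7. The whole change is `Fc1cccc([N:4]=[N+:6]=[N-:9])c1.C[C:1]#[C:7]Br>>C[c:1]1[n:9][n:6][n:4](-c2cccc(F)c2)[c:7]1Br`. N4 carries the fluorophenyl ring. C7 carries the bromine and C1 carries the methyl group. N4-C7 forms and N9-C1 forms. N6 sits between N4 and N9, and C7 is joined to C1, so a ring closes. The reacting atoms make a ring of five at the transition state.

Now the forecast, step by step. The forecaster pictured both new bonds closing in a single step. It reasoned that nothing leaves and that no charge separation is needed, so the barrier should come from bending the two partners and from their orbital overlap. The forecaster judged the fluorine too remote to matter. It thought that the methyl group and the bromine would give only a weak push and pull across the alkyne. An alkyne with a substituent at each end was expected to react sluggishly, so the forecaster expected a demanding climb.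

Then the two distances. The forecaster mistook N9 for the nucleophilic end of its partner, which in an azide is the substituted nitrogen, here N4, and on that premise N9-C1 was expected to be the shorter contact. It reasoned that the aryl group on N4 would meet the bromine on C7 uncomfortably, so N4-C7 was expected to be the longer one. Finally, the forecaster pictured both bonds about midway between the separated partners and the ring, so it guessed a central transition state.

That is the forecast. I move to the calculation and start with geometry. The optimised saddle point has a single imaginary frequency of 405i cm-1, and the path runs in one stage. I look at the bond to the bromine-bearing carbon. There I find an N4-C7 distance of 2.26 Å at the transition state. On this contact, the forecast of 2.30 Å for N4-C7 was 0.04 Å too long, which counts as a hit. Next the bond to the methyl-bearing carbon. The same structure has an N9-C1 distance of 2.15 Å. The forecast of 2.18 Å for N9-C1 was 0.03 Å too long, which counts as a hit. For scale, the ring ends with an N4-C7 distance of 1.37 Å at the product end of the path and an N9-C1 distance of 1.36 Å.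

Now the height. I need a convention for it: the level is ωB97M-V/def2-TZVP//B3LYP-D3(BJ)/def2-SVP in the gas phase and the energies are given in electronic energy, unless something else is named; a barrier is counted from the complex of the two partners. What does bending cost each partner? In the calculation, the 18.3 kcal/mol of electronic energy to distort partner A, the 11.3 kcal/mol of electronic energy to distort partner B and the electronic interaction energy of -14.0 kcal/mol between them add up to the barrier of 15.6 kcal/mol in electronic energy above the separated molecules at B3LYP-D3(BJ)/def2-SVP in the gas phase. That number counts from another starting point. The one I am after is a barrier in electronic energy above the complex of the two partners at ωB97M-V/def2-TZVP//B3LYP-D3(BJ)/def2-SVP in the gas phase that comes to 26.0 kcal/mol. As for the height, the blind forecast of 27.5 kcal/mol for the barrier in electronic energy above the complex of the two partners at ωB97M-V/def2-TZVP//B3LYP-D3(BJ)/def2-SVP in the gas phase was 1.5 kcal/mol too high, which counts as a hit. Beyond the saddle point comes a reaction energy of -67.2 kcal/mol in electronic energy between the minima at the two ends of the path at ωB97M-V/def2-TZVP//B3LYP-D3(BJ)/def2-SVP in the gas phase.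

One question is left. How far along is the ring at the saddle point? I need bond orders, and charges are IAO charges and bond orders are Wiberg bond orders in the IAO basis, at B3LYP-D3(BJ)/def2-SVP. The computed values are N4-C7 with a bond order of 0.24 at the transition state and N9-C1 with a bond order of 0.30. Set against the whole change, N4-C7 has made 20% of its change in bond order, and N9-C1 has made 22% of its change in bond order. On average the two forming bonds stand at 21% of their change in bond order. Regarding where the saddle point lies on the path, the blind forecast that the transition state would be central does not hold: the saddle point is early.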